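One ring carbon is all that varies in this series, and we try five groups on it: methyl, methylthio, formyl, nitro and ethoxy. Let us put the methyl member on the board as a whole reaction, `CC1(C)C[C@H:1]2[N:8]=[N:4][C@:5]1(C)[N:6]=[N:9]2>>CC1(C)C[CH:1]=[N:8][N:4]=[C:5]1C.[N:9]#[N:6]`, and read it slowly.

The skeleton is bicyclic, with C1 and C5 as its bridgeheads. Three bridges of two atoms each run between them: the nitrogen pair N8 and N4, the nitrogen pair N9 and N6, and a carbon pair made of a methylene and the quaternary carbon that bears our group. The bridgeheads are unlike. C5 carries a methyl group and is bonded to the quaternary carbon, whereas C1 carries a hydrogen and is bonded to the methylene.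

All five members do the same thing as drawn. Two bonds break, C5-N6 and N9-C1, and the pair N6 and N9 leaves as a molecule of nitrogen, in which N6-N9 rises to a triple bond. C5-N4 and C1-N8 each rise to a double bond, and N8-N4 drops to a single bond. No bond forms between atoms that were apart. The organic product of the methyl member is `CC1=NN=CCC1(C)C`, a single ring of six atoms.

Now the other members: the methylthio member `CS[C@@]1(C)C[C@H:1]2[N:9]=[N:6][C@:5]1(C)[N:4]=[N:8]2`, the formyl member `C[C@@]1(C=O)C[C@H:1]2[N:8]=[N:4][C@:5]1(C)[N:6]=[N:9]2`, the nitro member `C[C@]1([N+](=O)[O-])C[C@H:1]2[N:9]=[N:6][C@:5]1(C)[N:4]=[N:8]2` and the ethoxy member `CCO[C@@]1(C)C[C@H:1]2[N:9]=[N:6][C@:5]1(C)[N:4]=[N:8]2`. In each of them the quaternary carbon keeps one methyl group, and the group we vary stands beside it. One carbon lies between that group and C5, and two carbons lie between it and C1. The group sits on neither breaking bond, and none of its atoms appears among the bonds that change.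

We can sort the groups by the atom that meets the ring. Methyl and formyl attach through carbon, and formyl brings a carbon-oxygen double bond with it. Ethoxy attaches through oxygen and methylthio through sulfur, and each of these two atoms carries a carbon chain on its other side. Nitro attaches through nitrogen and brings formal charges, a positive one on that nitrogen and a negative one on an oxygen.

Three questions go up on the board. How high is the barrier for each group? Does the reaction energy change from group to group? Do the two breaking bonds stay in balance with a group standing one carbon from C5?

The level is ωB97M-V/def2-TZVP//B3LYP-D3(BJ)/def2-SVP in the gas phase and the energies are given in electronic energy, unless something else is named; a barrier is counted from the reactant at its lowest located minimum.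

We begin with the methyl and methylthio groups: the barrier in electronic energy above the reactant at its lowest located minimum at ωB97M-V/def2-TZVP//B3LYP-D3(BJ)/def2-SVP in the gas phase for the methyl member, 12.6 kcal/mol, and that for the methylthio member, 12.0 kcal/mol, are about the same. Next we set formyl beside nitro, and the barrier in electronic energy above the reactant at its lowest located minimum at ωB97M-V/def2-TZVP//B3LYP-D3(BJ)/def2-SVP in the gas phase for the formyl member, 13.0 kcal/mol, is higher than that for the nitro member, 11.7 kcal/mol. That leaves the ethoxy group, and the calculation gives it a barrier for the ethoxy member of 11.7 kcal/mol in electronic energy above the reactant at its lowest located minimum at ωB97M-V/def2-TZVP//B3LYP-D3(BJ)/def2-SVP in the gas phase. Under these five values we write a range of 1.3 kcal/mol between the lowest and the highest value of the barrier in electronic energy above the reactant at its lowest located minimum at ωB97M-V/def2-TZVP//B3LYP-D3(BJ)/def2-SVP in the gas phase in the series. Beside that goes a range of 1.2 kcal/mol between the lowest and the highest value of the barrier in electronic energy above the reactant at its lowest located minimum at B3LYP-D3(BJ)/def2-SVP in the gas phase in the series.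

Now the reaction energy. Every member sheds a molecule of nitrogen and ends in a ring of six atoms, and the group stays on its carbon throughout. In rising order of the reaction energy in electronic energy between the separate, relaxed molecules of the two sides at ωB97M-V/def2-TZVP//B3LYP-D3(BJ)/def2-SVP in the gas phase: the nitro member, -38.4 kcal/mol; the methylthio member, -37.3 kcal/mol; the ethoxy member, -36.1 kcal/mol, and the formyl member, -36.0 kcal/mol, and the methyl member, -35.9 kcal/mol, about the same.

Next we turn to the transition state itself, and first to our terms. By bond order is meant the Wiberg bond order in the IAO basis, by charge the IAO charge, at B3LYP-D3(BJ)/def2-SVP. Where does the transition state stand between reactant and products? The transition state is central in all five members.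

Which breaking bond has stretched further in each member? Taking the two groups attached through carbon, C5-N6 at the transition state of the methyl member, 1.83 Å, and N9-C1, 1.80 Å, are about the same, and C5-N6 at the transition state of the formyl member, 1.84 Å, is longer than N9-C1, 1.79 Å. With oxygen and sulfur at the ring, C5-N6 at the transition state of the ethoxy member, 1.81 Å, and N9-C1, 1.81 Å, are about the same, and C5-N6 at the transition state of the methylthio member, 1.82 Å, and N9-C1, 1.80 Å, are about the same. For the group attached through nitrogen, C5-N6 at the transition state of the nitro member, 1.83 Å, is longer than N9-C1, 1.78 Å. On the progress of the two bonds in these two members, C5-N6 and N9-C1 are about equally far along at the transition state of the formyl member, and at the transition state of the nitro member, C5-N6 and N9-C1 are about equally far along.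

One more quantity remains for us to look at, the charge on a leaving nitrogen, and we take N9, the atom bonded to C1 in the reactant. The optimised structures carry N9 with a charge of -0.05 e at the transition state of the methyl member and N9 with a charge of -0.03 e at the transition state of the formyl member. Then come N9 with a charge of -0.03 e at the transition state of the nitro member, N9 with a charge of -0.05 e at the transition state of the ethoxy member and N9 with a charge of -0.04 e at the transition state of the methylthio member.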